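`[CH2:7]=[N+:9]=[N-:5].CCOC(=O)C[C:4]#[CH:6]>>CCOC(=O)C[C:4]1=[CH:6][CH2:7][N:9]=[N:5]1`

`CC(=O)[CH:7]=[N+:9]=[N-:5].CCOC(=O)C[C:4]#[CH:6]>>CCOC(=O)C[C:4]1=[CH:6][C@@H:7](C(C)=O)[N:9]=[N:5]1`

Each of the two reactions drawn here, read from left to right, is a 1,3-dipolar cycloaddition of a diazo compound to an alkyne.

The single change between the two structures stands on C7: the hydrogen member has two hydrogens there, and the acetyl member has one hydrogen and an acetyl group, joined to C7 through its carbonyl carbon. C7 is a reacting atom that gains a bond, so the changed group sits directly on the reacting atoms. Each diazo compound is an unbranched chain of C7, N9 and N5, drawn with double bonds from N9 to both neighbours, a formal positive charge on N9 and a formal negative charge on N5. The partner in both reactions is the same terminal alkyne, an ethyl ester: C6 carries a hydrogen, and C4 carries a methylene group that links the triple bond to the ethyl ester group. Two bonds form, C7-C6 and N5-C4, and no bond breaks outright as drawn. C7-N9 drops to a single bond, and C6-C4 drops to a double bond. Each product is a ring of five atoms, C4, C6, C7, N9 and N5, in which N9 and N5 are doubly bonded. C4 keeps the methylene ester side chain, and C7 is the one saturated ring atom; in the acetyl member's product it bears the acetyl group and is a stereocentre.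

Which barrier is the lower is said only for gaps over 1.0 kcal/mol; both levels are asked on one set of geometries, optimised at B3LYP-D3(BJ)/def2-SVP; all barriers here are electronic energies in the gas phase; both members' barriers are counted from the separated molecules.

For the hydrogen member the barrier at B3LYP-D3(BJ)/def2-SVP is 12.9 kcal/mol, for the acetyl member it is 11.2 kcal/mol; the gap is 1.7 kcal/mol, and the lower barrier is the acetyl member's.

The barriers at ωB97M-V/def2-TZVP are 16.0 kcal/mol for the hydrogen member and 15.4 kcal/mol for the acetyl member; at 0.6 kcal/mol apart the two are too close to call.

From B3LYP-D3(BJ)/def2-SVP to ωB97M-V/def2-TZVP the hydrogen member's barrier moves by +3.1 kcal/mol and the acetyl member's by +4.2 kcal/mol: the gap (the acetyl member's barrier less the hydrogen member's) goes from -1.7 kcal/mol to -0.6 kcal/mol and so moves by 1.1 kcal/mol.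

With 327 pairs of 313 reactions of this class counted, a single barrier moves by a median of 3.5 kcal/mol, the gap of a pair by a median of 0.4 kcal/mol, signs left aside; eight of ten gaps keep within 1.1 kcal/mol; counted over the 226 pairs whose gap is called at B3LYP-D3(BJ)/def2-SVP: the same order at ωB97M-V/def2-TZVP in 209, the other order in 4, too close to call in 13; this pair is among those counted.

For a further pair of this class, the estimate of the gap at ωB97M-V/def2-TZVP is the gap at B3LYP-D3(BJ)/def2-SVP, to within 1.1 kcal/mol in eight cases of ten; the barriers themselves move at least twice as far: 3.5 kcal/mol in the median against 0.4 kcal/mol; the 1.1 kcal/mol comes from the spread of the gaps' moves and holds nothing of the error of either level.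

Here the gap moves by 1.1 kcal/mol and so lies within the 1.1 kcal/mol that eight of ten keep; and the order that is called at B3LYP-D3(BJ)/def2-SVP cannot be called at ωB97M-V/def2-TZVP.

How often such an estimate holds was counted on some computed cases of the class; for further cases it may hold less often.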